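I begin with what the forecaster could see: the drawn structures, the bonds that change, the level and the medium. It could see no number from the calculation. The step as drawn is `C[C:9]1=[C:5](c2cccc([N+](=O)[O-])c2)[N:6](C)[C:4](=[O:7])[C:8]1=O>>C[C:9](/[C:5](c1cccc([N+](=O)[O-])c1)=[N:6]/C)=[C:8]=O.[C-:4]#[O+:7]`.

As drawn, from left to right, this step is a loss of carbon monoxide from a pyrrole-2,3-dione to an imidoylketene.

I go through the reactant now. It is a five-membered ring of N6, C4, C8, C9 and C5. C4 carries O7 and sits between N6 and C8. C8 carries a carbonyl oxygen of its own. N6 bears a methyl group, C9 bears a methyl group, and C5 bears an aryl ring with a nitro group. C9 and C5 share the ring's double bond. Two bonds break: N6-C4 and C4-C8. C4 departs with O7 as carbon monoxide. In the open fragment, N6-C5 rises to a double bond, C8-C9 rises to a double bond and C9-C5 drops to a single bond, while in the departing unit C4-O7 rises to a triple bond.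

Now the forecaster's reasoning. The forecaster reasoned that C4-C8 would be a weak link between two carbonyl carbons. It thought the ketene forming at C8 would ease that cleavage further. It reasoned that N6-C4 would be an amide bond, stronger and more reluctant. The forecaster expected C4-C8 to be stretched far at the transition state. It expected N6-C4 to have only begun to lengthen there. The forecaster reasoned that the open product would recover only part of the conjugation lost from the ring. It thought the entropic benefit of the freed gas would appear mostly in the products. The forecaster inferred its figure for the barrier from these two points. It concluded that one bond largely broken and one modestly stretched would place the transition state at the centre of the path.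

I go to the saddle point itself. The calculation locates it with a single imaginary frequency of 216i cm-1. Along the path the bonds change in one stage. I note that and turn to the bonds.

Now N6-C4. The optimised structures have an N6-C4 distance of 1.39 Å at the reactant end of the path and an N6-C4 distance of 2.11 Å at the transition state. The forecast of 1.72 Å for N6-C4 is 0.39 Å shorter than the calculated value.

Next comes the link between the two carbonyl carbons. For C4-C8 the structures have a C4-C8 distance of 1.56 Å at the reactant end of the path and a C4-C8 distance of 2.27 Å at the transition state. The forecast of 2.05 Å for C4-C8 is 0.22 Å shorter than the calculated value.

I look at the motion across the saddle point. Of the stretching of the two breaking bonds in the imaginary mode, N6-C4 makes up 38%. Of the stretching of the two breaking bonds in the imaginary mode, C4-C8 makes up 62%.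

I want bond orders now. Charges are IAO charges and bond orders are Wiberg bond orders in the IAO basis, at B3LYP-D3(BJ)/def2-SVP. The saddle point has a bond order of 0.30 for N6-C4 at the transition state and a bond order of 0.24 for C4-C8. In the open fragment I find a bond order of 1.68 for N6-C5, a bond order of 1.49 for C8-C9 and a bond order of 1.14 for C9-C5. The departing unit shows a bond order of 2.34 for C4-O7.

Then the charges, atom by atom. C4 carries a charge of 0.38 e on C4 at the reactant end of the path and a charge of 0.18 e on C4 at the transition state. C8 carries a charge of 0.30 e on C8 at the reactant end of the path and a charge of 0.43 e on C8 at the transition state. N6 carries a charge of -0.17 e on N6 at the reactant end of the path and a charge of -0.24 e on N6 at the transition state.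

How far have the two breaking bonds come? N6-C4 has made 74% of its change in bond order. C4-C8 has made 73% of its change in bond order. The blind forecast that the transition state would be central does not hold: this is a late transition state.

That leaves the energy, and I fix the convention before anything else. The level is ωB97M-V/def2-TZVP//B3LYP-D3(BJ)/def2-SVP in the gas phase and the energies are given in free energy (low modes after Grimme, 1 atm), unless something else is named; a barrier is counted from the minimum at the reactant end of the path. The step as a whole carries a reaction energy in free energy (low modes after Grimme, 1 atm) between the minima at the two ends of the path at ωB97M-V/def2-TZVP//B3LYP-D3(BJ)/def2-SVP in the gas phase that comes to 24.4 kcal/mol.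

Continuum media come next. Going from the gas phase to a conductor-like polarizable continuum model of toluene at B3LYP-D3(BJ)/def2-SVP, in electronic energy, raises the barrier, counted from the reactant at its lowest located minimum, by 2.6 kcal/mol. Going from the gas phase to a conductor-like polarizable continuum model of acetonitrile at B3LYP-D3(BJ)/def2-SVP, in electronic energy, raises the barrier, counted from the reactant at its lowest located minimum, by 4.9 kcal/mol.

Finally the climb itself, functional by functional. On the geometries optimised at B3LYP-D3(BJ)/def2-SVP, the saddle point's and those of the minima on both sides, the barrier in free energy (low modes after Grimme, 1 atm) above the minimum at the reactant end of the path in the gas phase comes to 45.5 kcal/mol at B3LYP-D3(BJ)/def2-SVP, 42.4 kcal/mol at M06-2X/6-311+G(d,p), 44.8 kcal/mol at M06-2X/6-31G(d), 51.6 kcal/mol at ωB97X-D/def2-SVP and 42.7 kcal/mol at ωB97M-V/def2-TZVP. The blind forecast of 35.0 kcal/mol for the barrier in free energy (low modes after Grimme, 1 atm) above the minimum at the reactant end of the path at ωB97M-V/def2-TZVP//B3LYP-D3(BJ)/def2-SVP in the gas phase lies 7.7 kcal/mol under the calculated value.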